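`C[N+:2](C)([O-:4])[CH2:6]/[CH:3]=[CH:7]/C1CC1>>C[N:2](C)[O:4][C@@H:7](C1CC1)[CH:3]=[CH2:6]`

`C[N+:2](C)([O-:4])[CH2:6]/[CH:3]=[CH:7]/c1ccccn1>>C[N:2](C)[O:4][C@H:7](c1ccccn1)[CH:3]=[CH2:6]`

The pair shown is made of two reactions of a single class: each time, from left to right as drawn, a [2,3]-Meisenheimer rearrangement of an allylic amine oxide.

Single change between the two: the group on C7, a cyclopropyl ring in the cyclopropyl member, a 2-pyridyl ring in the 2-pyridyl member. On the left of each stands an amine oxide: N2 carries two methyl groups and O4, with formal plus on N2 and formal minus on O4, and it is bonded to the methylene carbon C6. From C6 the chain runs to C3, and C3 is double-bonded to C7, the other end of the allyl unit. On the right of each stands a neutral molecule: a dimethylamino nitrogen N2 on O4, O4 on C7, and a terminal vinyl unit attached to C7 through C3. Bond changes, the same in both members: C7-O4 is the new bond, and C6-N2 is lost. C3-C6 rises to a double bond; C7-C3 drops to a single bond. The changed group sits directly on C7, one of the atoms whose bonds change, on both sides: on the left it is the alkene substituent at C7, on the right C7 holds it alongside O4, C3 and one hydrogen.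

Reaction energies are ranked with their signs, the more negative being the lower, and not ranked at 1.0 kcal/mol or less apart; reactants and products keep the structures optimised at B3LYP-D3(BJ)/def2-SVP, where their harmonic frequencies are computed as well; one definition serves both members: right-hand side less left-hand side, taken between the reactant and the product, each at its lowest located minimum; what is compared throughout is the reaction energy at B3LYP-D3(BJ)/def2-SVP in the gas phase; a molecule's zero-point-corrected energy takes in, beside the electronic energy, the energy that its harmonic vibrations keep at absolute zero.

The cyclopropyl member's reaction energy in electronic energy amounts to -14.2 kcal/mol, the 2-pyridyl member's to -12.0 kcal/mol; the cyclopropyl member's reaction energy is the lower of the two, by 2.2 kcal/mol.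

Taken in the zero-point-corrected energy, the reaction energy is -15.1 kcal/mol in the cyclopropyl member's case and -13.0 kcal/mol in the 2-pyridyl member's: the cyclopropyl member is lower in reaction energy by 2.1 kcal/mol.

Subtracting the cyclopropyl member's reaction energy from the 2-pyridyl member's gives the energy of a formal exchange: the 2-pyridyl member's reaction forwards, the cyclopropyl member's backwards.

On going from electronic energy to the zero-point-corrected energy the reaction energy of the cyclopropyl member shifts by -0.9 kcal/mol, the one of the 2-pyridyl member by -1.0 kcal/mol; the difference was +2.2 kcal/mol and becomes +2.1 kcal/mol: a change of 0.1 kcal/mol.

From 81 reactions of this class 128 pairs were formed and counted: signs aside, the median is 0.7 kcal/mol for a reaction energy's shift and 0.1 kcal/mol for a difference's change, and 0.3 kcal/mol bounds the change in eight pairs out of ten; a lower member can be named in electronic energy in 81 pairs: in the zero-point-corrected energy the same member is lower in 78, the other in none, and the call is too close in 3; this pair is one of the pairs counted for the class.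

In the case of one more pair from this class, carry the difference in electronic energy over unchanged; eight times out of ten the difference in the zero-point-corrected energy lies within 0.3 kcal/mol of that; in 78 of the 81 ranked pairs the lower member stays the same; single reaction energies are shifted at least twice as much, 0.7 kcal/mol against 0.1 kcal/mol in the median; whether the harmonic treatment is right in itself, these counts do not say.

This pair: a change of 0.1 kcal/mol in the difference, within the 0.3 kcal/mol that covers eight pairs in ten; the cyclopropyl member stays the lower member, in electronic energy and in the zero-point-corrected energy.

How often such an estimate holds was counted on some computed cases of the class; for further cases it may hold less often.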